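`C[S@@+:2]([CH2:3][CH:5]=[CH2:7])[CH-:9]C=O>>C[S:2][C@@H:9](C=O)[CH2:7][CH:5]=[CH2:3]`

`CN(C)C(=O)[CH-:9][S@+:2](C)[CH2:3][CH:5]=[CH2:7]>>CN(C)C(=O)[C@H:9]([CH2:7][CH:5]=[CH2:3])[S:2]C`

As drawn, from left to right, either reaction is a [2,3]-sigmatropic rearrangement of an allylic sulfonium or ammonium ylide.

One group is swapped between the two structures, the one on C9: a formyl group in the formyl member, a dimethylcarbamoyl group in the dimethylcarbamoyl member, whose amide nitrogen carries two methyl groups. Everything else in the reactants is shared. Each reactant is a sulfonium ylide. S2 has the formal positive charge and three carbons attached: a methyl group, the allylic carbon C3 and the ylide carbon C9. C9 has the formal negative charge and one hydrogen. The allyl unit runs C3, C5, C7, with its double bond drawn between C5 and C7. The drawn changes are the same in both reactions: C7-C9 forms and C3-S2 breaks. C5-C3 rises to a double bond and C7-C5 drops to a single bond. The swapped group stands directly on C9, an atom that gains a bond. Both products are neutral. S2 is now a thioether sulfur joined to its methyl group and C9. C9 is a stereocentre bearing hydrogen, the methylthio group, the allyl chain through C7, and the varied group: an aldehyde in the formyl member, a dimethylamide in the dimethylcarbamoyl member. C3 ends as the terminal methylene.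

The level B3LYP-D3(BJ)/def2-SVP and the gas phase apply to every barrier here; the two barriers have the same kind of zero: the reactant at its lowest located minimum; the geometries come from B3LYP-D3(BJ)/def2-SVP for both kinds of energy, the harmonic frequencies from the same level; a gap is called only where it is larger than 1.0 kcal/mol; for the free energies every molecule counts as an ideal gas at 1 atm and 298.15 K.

The formyl member's barrier stands at 12.0 kcal/mol and the dimethylcarbamoyl member's at 7.4 kcal/mol in electronic energy: the dimethylcarbamoyl member has the lower barrier, by 4.6 kcal/mol.

In free energy one finds a barrier of 11.0 kcal/mol for the formyl member and of 7.5 kcal/mol for the dimethylcarbamoyl member: the two lie 3.5 kcal/mol apart, and the dimethylcarbamoyl member has the lower barrier.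

From electronic energy to free energy the formyl member's barrier moves by -1.0 kcal/mol and the dimethylcarbamoyl member's by +0.1 kcal/mol; taken as the dimethylcarbamoyl member's barrier less the formyl member's, the gap is -4.6 kcal/mol in electronic energy and -3.5 kcal/mol in free energy, a move of 1.1 kcal/mol.

Over 30 counted pairs, made of 38 reactions of this class, a barrier's move has a median size of 0.7 kcal/mol, a gap's move one of 0.3 kcal/mol, and eight of ten gaps move by no more than 0.6 kcal/mol; the order that is called in electronic energy, in 15 pairs, stands in free energy in 13, is turned round in none and is too close to call in 2; this pair is among those counted.

For a further pair of this class, take the gap in electronic energy as the estimate of the gap in free energy, usually to within 0.6 kcal/mol; against a gap's 0.3 kcal/mol, a barrier's own median move is 0.7 kcal/mol: twice as much or more; these numbers leave aside how near the harmonic treatment comes to the truth.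

This pair's own move of the gap, 1.1 kcal/mol, lies beyond the 0.6 kcal/mol that covers eight cases of ten; the dimethylcarbamoyl member has the lower barrier in electronic energy and in free energy alike: the order holds.

How often such an estimate holds was counted on some computed cases of the class; for further cases it may hold less often.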